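The fluoro member: `C[C:3]1(C)[O:1][CH:2]=[C:6]1F>>C[C:3](C)=[C:6](F)[CH:2]=[O:1]`. The phenyl member: `C[C:3]1(C)[O:1][CH:2]=[C:6]1c1ccccc1>>C[C:3](C)=[C:6](c1ccccc1)[CH:2]=[O:1]`.

The pair shown is made of two reactions of a single class: from left to right as drawn, a four-electron ring opening of a 2H-oxete each time.

One group separates the two structures: the fluoro member has a fluorine atom on C6 where the phenyl member has a phenyl ring. On the left-hand side, each member is a four-membered ring of O1, C2, C6 and C3, with a double bond between C2 and C6 and two methyl groups on C3. On the right-hand side, each member is an open-chain unsaturated aldehyde: C2 is the aldehyde carbon, O1 its oxygen, and C6 stands between C2 and C3. The bond changes are identical in both members. O1-C3 breaks, and the ring is gone with it. O1-C2 rises to a double bond, C6-C3 rises to a double bond, and C2-C6 drops to a single bond. The changed group sits on C6 on each side, directly on an atom whose bonds change, C2-C6 and C6-C3. C6 is also next to C3, one end of O1-C3, and has no bond to O1, the other end.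

Two reaction energies within 1.0 kcal/mol of each other are too close to call; otherwise the more negative one is named as the lower; what is compared throughout is the electronic reaction energy in the gas phase; the same structures, those optimised at B3LYP-D3(BJ)/def2-SVP, are used at both levels; one definition serves both members: right-hand side less left-hand side, taken between the reactant and the product, each at its lowest located minimum.

At M06-2X/def2-TZVP the reaction energy of the fluoro member is -27.6 kcal/mol and that of the phenyl member -16.5 kcal/mol; the difference comes to 11.1 kcal/mol, and the lower value belongs to the fluoro member.

Taken at ωB97M-V/def2-TZVP, the reaction energy is -27.4 kcal/mol in the fluoro member's case and -16.7 kcal/mol in the phenyl member's: a difference of 10.7 kcal/mol, and the fluoro member lies lower.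

The difference, the phenyl member's reaction energy less the fluoro member's, is itself a reaction energy: that of a formal exchange, the phenyl member's reaction run forwards and the fluoro member's run backwards.

The shifts from M06-2X/def2-TZVP to ωB97M-V/def2-TZVP are +0.2 kcal/mol (the fluoro member) and -0.2 kcal/mol (the phenyl member): the difference goes from +11.1 kcal/mol to +10.7 kcal/mol, a change of 0.4 kcal/mol.

The count for this class covers 368 pairs built from 264 reactions: the median sizes are 0.3 kcal/mol for the shift of a reaction energy and 0.4 kcal/mol for the change of a difference; in eight pairs out of ten the change stays at 0.8 kcal/mol or less; a lower member is named at M06-2X/def2-TZVP in 296 pairs; at ωB97M-V/def2-TZVP that member stays lower in 280, gives way in none, and the call is too close in 16; this pair was itself counted.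

On a further pair from this class, take the difference as it stands at M06-2X/def2-TZVP and use that value at ωB97M-V/def2-TZVP: eight pairs out of ten stay within 0.8 kcal/mol; of the 296 ranked pairs the ranking survives in 280; in this class one reaction energy alone shifts no more than a difference changes: 0.3 kcal/mol against 0.4 kcal/mol in the median; the accuracy of either level is not what these counts test.

Held against that rule, this pair's difference changes by 0.4 kcal/mol, within the rule's 0.8 kcal/mol; the ranking is the same both times: the fluoro member lies lower at M06-2X/def2-TZVP and at ωB97M-V/def2-TZVP.

How often such an estimate holds was counted on some computed cases of the class; for further cases it may hold less often.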